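Exam question: the four-membered ring of `O=[C:6]1[CH2:1][C@@:8](C2OCCO2)(C(F)(F)F)[O:3]1` can fall apart into two molecules along two different pairs of bonds; what happens to each pair on the way to its transition state, and what barrier does each path have?

Every bond that changes lies in that ring, whose members are C1, C6, O3 and C8. On the loss of carbon dioxide path, C1-C6 breaks and C8-O3 breaks, while C1-C8 rises to a double bond and O3-C6 rises to a double bond. The labelled equation is `O=[C:6]1[CH2:1][C@@:8](C2OCCO2)(C(F)(F)F)[O:3]1>>O=[C:6]=[O:3].FC(F)(F)[C:8](C1OCCO1)=[CH2:1]`, and it leaves `O=[C:6]=[O:3]` beside the alkene `[CH2:1]=[C:8](C1OCCO1)C(F)(F)F`. On the loss of a ketene path the roles of the ring bonds swap: C1-C8 breaks and O3-C6 breaks, while C1-C6 rises to a double bond and C8-O3 rises to a double bond. Here the equation is `O=[C:6]1[CH2:1][C@:8](C2OCCO2)(C(F)(F)F)[O:3]1>>O=[C:6]=[CH2:1].FC(F)(F)[C:8](C1OCCO1)=[O:3]`, with `[CH2:1]=[C:6]=O` beside the ketone `[O:3]=[C:8](C1OCCO1)C(F)(F)F`. The reactants drawn in the two equations are mirror images, but either enantiomer can take either path. C6 is the carbonyl carbon, and C1 is the methylene group between C6 and C8. C8 carries the trifluoromethyl group and a second ring. That second ring has five members, two of them oxygen. Carbon dioxide leaves with C6 and O3, the ketene leaves with C6 and C1, and C8 keeps both its substituents in each case.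

The bond orders are of Wiberg's kind, in the IAO basis, at B3LYP-D3(BJ)/def2-SVP. The open questions are these. How long are the two breaking bonds at each transition state, and how far has each pair come? Which bond of each pair has gone further? What barrier does each path show?

Take the loss of carbon dioxide path. The optimised saddle point has 1.82 Å for C1-C6 and 2.12 Å for C8-O3 at the transition state of the loss of carbon dioxide path. On average the two breaking bonds stand at 62% of their change in bond order. Which of the two breaking bonds has travelled further here? C8-O3 is further along than C1-C6 at the transition state of the loss of carbon dioxide path. The same structure has a synchronicity of 0.74 at the transition state of the loss of carbon dioxide path. Now for the energy of this structure. Barriers are counted from the reactant at its lowest located minimum; unless something else is named they are given in electronic energy, in the gas phase, at ωB97M-V/def2-TZVP//B3LYP-D3(BJ)/def2-SVP. This saddle point comes with a 41.9 kcal/mol barrier in electronic energy above the reactant at its lowest located minimum at B3LYP-D3(BJ)/def2-SVP in the gas phase on the loss of carbon dioxide path.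

Turn to the loss of a ketene path, where the breaking pair is C1-C8 and O3-C6. Its saddle point has 1.84 Å for C1-C8 and 2.29 Å for O3-C6 at the transition state of the loss of a ketene path. On average the two breaking bonds stand at 65% of their change in bond order. Which of this pair has travelled further? O3-C6 is further along than C1-C8 at the transition state of the loss of a ketene path. The calculation assigns this structure a synchronicity of 0.69 at the transition state of the loss of a ketene path. Its energy comes out as a 53.7 kcal/mol barrier in electronic energy above the reactant at its lowest located minimum at B3LYP-D3(BJ)/def2-SVP in the gas phase on the loss of a ketene path.

How do the two barriers stand side by side with the single-point energies on these geometries? In the computed values, going from the loss of a ketene path to the loss of carbon dioxide path lowers the barrier in electronic energy above the reactant at its lowest located minimum at ωB97M-V/def2-TZVP//B3LYP-D3(BJ)/def2-SVP in the gas phase by 6.6 kcal/mol, from 54.3 kcal/mol to 47.7 kcal/mol. On that gap, the loss of carbon dioxide path is favoured over the loss of a ketene path, of the paths computed.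

What sets the two transition states apart? Start with the progress of the breaking bonds. The mean share of their change in bond order that the two breaking bonds have made at the transition state of the loss of a ketene path, 65%, and that at the transition state of the loss of carbon dioxide path, 62%, are about the same. And where does each saddle point lie along its own path? The transition state is late in both paths. What remains is the comparison of the two product sides, each taken as its pair of separate molecules. For these, the reaction energy in electronic energy between the separate, relaxed molecules of the two sides at ωB97M-V/def2-TZVP//B3LYP-D3(BJ)/def2-SVP in the gas phase on the loss of a ketene path, 39.1 kcal/mol, is higher than that on the loss of carbon dioxide path, -7.3 kcal/mol.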